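Student: How high is the barrier when the hydroperoxy group of `[CH2:3]=[CH:1][C:5](O)(O)[O:9]O` moves from one end of the three-carbon chain to the other, and how far does the number depend on the level that is asked?

Start with the bonds. C3-O9 forms and C5-O9 breaks. In the reactant, written with labels as `O[O:9][C:5](O)(O)[CH:1]=[CH2:3]`, O9 is the oxygen of the hydroperoxy group that is attached to carbon. It is bonded to C5, the carbon that also bears two hydroxy groups and the vinyl group. C1 is the inner vinyl carbon and C3 is the terminal methylene carbon. In the product, `O[O:9][CH2:3][CH:1]=[C:5](O)O`, O9 is attached to C3, and the double bond stands elsewhere in the chain: C1-C3 drops to a single bond and C5-C1 rises to a double bond. The oxygen-oxygen bond and the hydroxy groups are drawn the same on both sides of the arrow.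

O9 has to leave C5 and reach C3 while C1 links these two carbons. At the saddle point the reacting atoms C5, C1, C3 and O9 form a ring of four atoms.

Now the energies, and for them a convention is needed: the level is B3LYP-D3(BJ)/def2-SVP in the gas phase and the energies are given in electronic energy, unless something else is named; a barrier is counted from the minimum at the reactant end of the path. The saddle point and the minima on both sides were optimised there, and the other levels are single points on those structures.

What does the passage through this ring cost at each level? Here the computed answer is that, keeping the structures of the saddle point and of the minima on both sides as B3LYP-D3(BJ)/def2-SVP gave them, the barrier in electronic energy above the minimum at the reactant end of the path in the gas phase is 48.2 kcal/mol at B3LYP-D3(BJ)/def2-SVP, 48.2 kcal/mol at B3LYP/def2-SVP and 57.9 kcal/mol at M06-2X/def2-TZVP.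

What is the energy balance between the two minima? At the geometry's own level the step has a 4.8 kcal/mol reaction energy in electronic energy between the minima at the two ends of the path at B3LYP-D3(BJ)/def2-SVP in the gas phase. With the dispersion term left out, the result is a 3.7 kcal/mol reaction energy in electronic energy between the minima at the two ends of the path at B3LYP/def2-SVP//B3LYP-D3(BJ)/def2-SVP in the gas phase. The third level yields a 5.3 kcal/mol reaction energy in electronic energy between the minima at the two ends of the path at M06-2X/def2-TZVP//B3LYP-D3(BJ)/def2-SVP in the gas phase.

What remains are the shifts of the barrier against the geometry's own level, taken in the same order. For the dispersion term, at B3LYP-D3(BJ)/def2-SVP, in electronic energy, the D3(BJ) dispersion term moves the barrier, counted from the minimum at the reactant end of the path, by 0.0 kcal/mol, which counts as about the same. For the third level, in electronic energy in the gas phase, the change from B3LYP-D3(BJ)/def2-SVP to M06-2X/def2-TZVP//B3LYP-D3(BJ)/def2-SVP raises the barrier, counted from the minimum at the reactant end of the path, by 9.6 kcal/mol.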